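`CN(C)C(=O)[CH:6]=[N+:1]=[N-:7].FC(F)C[C:2]#[CH:3]`

Five atoms make up the ring in which the bonds change: C6, N1 and N7 of `CN(C)C(=O)[CH:6]=[N+:1]=[N-:7]`, and C2 and C3 of `FC(F)C[C:2]#[CH:3]`. The whole reaction as drawn is `CN(C)C(=O)[CH:6]=[N+:1]=[N-:7].FC(F)C[C:2]#[CH:3]>>CN(C)C(=O)[C@@H:6]1[N:1]=[N:7][C:2](CC(F)F)=[CH:3]1`. Read from the drawing, C6-C3 and N7-C2 are the two new bonds, C6-N1 drops to a single bond, and C2-C3 drops from a triple to a double bond. The second member is `c1ccc([CH:6]=[N+:1]=[N-:7])cc1.FC(F)C[C:2]#[CH:3]>>FC(F)C[C:2]1=[CH:3][C@H:6](c2ccccc2)[N:1]=[N:7]1`: it has the same partner and the same ring, with a phenyl group on C6 where the first has the dimethylcarbamoyl group. Nothing else differs.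

Where, then, does the change sit? It stands directly on a reacting atom: C6 gains a bond, and it is one end of C6-C3. N7, the atom at the end of the other new bond, lies two bonds from C6 through N1.

Three things have to be known, and the drawing gives none of them. How high is each barrier? Does the group on C6 alter the new bond at its own atom, the bond at the other end of the ring, both or neither? Where does the step end?

What has to be fixed ahead of any energy is the setting, unless another is named: electronic energy, ωB97M-V/def2-TZVP//B3LYP-D3(BJ)/def2-SVP, the gas phase, with a barrier measured from the separated molecules. For the height of the barrier, going from the phenyl member to the dimethylcarbamoyl member raises the barrier in electronic energy above the separated molecules at ωB97M-V/def2-TZVP//B3LYP-D3(BJ)/def2-SVP in the gas phase by 4.3 kcal/mol, from 15.6 kcal/mol to 19.9 kcal/mol.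

A barrier says nothing yet about the saddle point itself, and any talk of how far a bond has come needs its yardstick: the bond orders are of Wiberg's kind, in the IAO basis, at B3LYP-D3(BJ)/def2-SVP. The bond to inspect is C6-C3, on the atom that carries the group, and then N7-C2. Do their lengths or their progress differ between the members, and how evenly do they change? In the calculation, the two members are about the same in the C6-C3 distance, the N7-C2 distance, the mean share of their change in bond order that the two forming bonds have made and the synchronicity, all at the transition state.

Where on the path do the saddle points lie? Here the transition state is early in both members.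

And the end of the step, with the ring closed? For the two products, the reaction energy in electronic energy between the separate, relaxed molecules of the two sides at ωB97M-V/def2-TZVP//B3LYP-D3(BJ)/def2-SVP in the gas phase for the dimethylcarbamoyl member, -51.8 kcal/mol, is higher than that for the phenyl member, -54.5 kcal/mol.

One doubt remains: how far does the gap between the barriers hang on the level of theory? At the level of the geometries, the barrier in electronic energy above the separated molecules at B3LYP-D3(BJ)/def2-SVP in the gas phase for the dimethylcarbamoyl member, 15.2 kcal/mol, is higher than that for the phenyl member, 11.7 kcal/mol.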